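`COC(=O)[c:2]1o[cH:5][cH:8][cH:9]1.C[N:1]=[O:7]`

Let us draw the ring of atoms in which the bonds change: N1, C5, C8, C9, C2, O7, and back to N1. At the saddle point these reacting atoms form a ring of six, and the approach is endo. The two molecules that supply them are `COC(=O)[c:2]1o[cH:5][cH:8][cH:9]1` and `C[N:1]=[O:7]`. The carbon part comes out of the five-membered heterocycle, where C2 bears the methyl ester group and C5 bears a hydrogen, each of them next to the ring oxygen. The nitrogen-oxygen part comes with a methyl group on N1.

Now we read the product, `COC(=O)[C@:2]12O[C@H:5]([CH:8]=[CH:9]1)[N:1](C)[O:7]2`. Two bonds form: C5-N1 is a new bond, and C2-O7 is a new bond as well. C5-C8 drops to a single bond, C9-C2 drops to a single bond, and N1-O7 drops to a single bond. C8-C9 rises to a double bond. The old ring oxygen now bridges C2 and C5.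

We have a saddle point and the minima on both sides of it, each optimised at B3LYP-D3(BJ)/def2-SVP. Every other level we bring in is a single point on those geometries. How high is the barrier, and by how much does the number differ when we change the level? Before any energy goes on the board we fix the convention: barriers are counted from the separated molecules; unless something else is named they are given in electronic energy, in the gas phase, at B3LYP-D3(BJ)/def2-SVP.

We take the shifts before the barriers, one level after another. To begin, set against B3LYP-D3(BJ)/def2-SVP, PBE0-D3(BJ)/def2-SVP//B3LYP-D3(BJ)/def2-SVP lowers the barrier, counted from the separated molecules, by 4.0 kcal/mol, both in electronic energy in the gas phase. Next, set against B3LYP-D3(BJ)/def2-SVP, M06-2X/6-311+G(d,p)//B3LYP-D3(BJ)/def2-SVP raises the barrier, counted from the separated molecules, by 3.0 kcal/mol, both in electronic energy in the gas phase. For the remaining level, set against B3LYP-D3(BJ)/def2-SVP, ωB97X-D/def2-TZVP//B3LYP-D3(BJ)/def2-SVP raises the barrier, counted from the separated molecules, by 5.6 kcal/mol, both in electronic energy in the gas phase.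

Now the barriers themselves, in the same order. At the geometry's own level the calculation finds a barrier in electronic energy above the separated molecules at B3LYP-D3(BJ)/def2-SVP in the gas phase that comes to 16.8 kcal/mol. Beside it we write a barrier in electronic energy above the separated molecules at PBE0-D3(BJ)/def2-SVP//B3LYP-D3(BJ)/def2-SVP in the gas phase that comes to 12.8 kcal/mol. Below that stands a barrier in electronic energy above the separated molecules at M06-2X/6-311+G(d,p)//B3LYP-D3(BJ)/def2-SVP in the gas phase that comes to 19.8 kcal/mol. The column closes with a barrier in electronic energy above the separated molecules at ωB97X-D/def2-TZVP//B3LYP-D3(BJ)/def2-SVP in the gas phase that comes to 22.4 kcal/mol.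

What about the reaction energy of this step? For the optimisation level we note a reaction energy of 3.1 kcal/mol in electronic energy between the separate, relaxed molecules of the two sides at B3LYP-D3(BJ)/def2-SVP in the gas phase. The next entry is a reaction energy of -3.4 kcal/mol in electronic energy between the separate, relaxed molecules of the two sides at PBE0-D3(BJ)/def2-SVP//B3LYP-D3(BJ)/def2-SVP in the gas phase. Then we have a reaction energy of -1.4 kcal/mol in electronic energy between the separate, relaxed molecules of the two sides at M06-2X/6-311+G(d,p)//B3LYP-D3(BJ)/def2-SVP in the gas phase. The computed value that completes the board is a reaction energy of 3.3 kcal/mol in electronic energy between the separate, relaxed molecules of the two sides at ωB97X-D/def2-TZVP//B3LYP-D3(BJ)/def2-SVP in the gas phase.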